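`CC(C)O[C:9]1=[C:2](C(F)(F)F)[O:7][C:1](=[O:5])[C:10]1=[O:3]`

An isopropoxy group sits on C9 and a trifluoromethyl group on C2 in the reaction `CC(C)O[C:9]1=[C:2](C(F)(F)F)[O:7][C:1](=[O:5])[C:10]1=[O:3]>>CC(C)O[C:9]([C:2](C(F)(F)F)=[O:7])=[C:10]=[O:3].[C-:1]#[O+:5]`. As drawn, from left to right, this step is a loss of carbon monoxide from a furan-2,3-dione to an alpha-oxoketene.

What does the reactant hold? The reactant `CC(C)O[C:9]1=[C:2](C(F)(F)F)[O:7][C:1](=[O:5])[C:10]1=[O:3]` has a ring of five atoms: going round it, C9, C2, O7, C1 and C10. C9 and C2 share the ring's carbon-carbon double bond. O7 is the ring oxygen, bonded to C2 and to C1. C1 bears O5 as a carbonyl group, C10 bears O3 as a second one, and the two carbonyl carbons are neighbours in the ring. None of the five ring atoms carries a hydrogen.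

Which atoms leave the ring? C1 and O5 leave. Two bonds break, O7-C1 and C1-C10, and these are the two ring bonds of C1. The ring is open, and C1 keeps O5 alone. The pair departs as `[C-:1]#[O+:5]`, drawn with a triple bond, a negative formal charge on C1 and a positive one on O5.

What becomes of the remaining chain of atoms? O7 stays on C2, and O7-C2 rises to a double bond. C9-C2 drops to a single bond, and C10-C9 rises to a double bond. No bond forms between atoms that were unbonded in the reactant.

What is new in the larger product? The product `CC(C)O[C:9](=[C:10]=[O:3])[C:2](=[O:7])C(F)(F)F` is an open chain. C10 stands between two double bonds, one to C9 and one to O3, and C2 is now a ketone carbon bearing the trifluoromethyl group. One molecule has become two.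

Both barriers are electronic energies in the gas phase, counted from the reactant at its lowest located minimum, on geometries from B3LYP-D3(BJ)/def2-SVP.

30.4 kcal/mol at B3LYP-D3(BJ)/def2-SVP, 30.2 kcal/mol at ωB97M-V/def2-TZVP: this step's barrier moves by -0.2 kcal/mol between the two. Eight of ten of the 219 steps of its class computed alike show a move between -2.4 kcal/mol and +0.3 kcal/mol, with a median of -0.5 kcal/mol: this step lies inside that span. Between B3LYP-D3(BJ)/def2-SVP and ωB97M-V/def2-TZVP the class's median move is small, -0.5 kcal/mol: on a next step of this class computed alike it is the allowance that counts: 1.9 kcal/mol around the barrier at B3LYP-D3(BJ)/def2-SVP with the median added, as in eight of ten or more of these steps. Held against this step: the sum, 29.9 kcal/mol, lies 0.3 kcal/mol from the barrier at ωB97M-V/def2-TZVP, 30.2 kcal/mol: inside the allowance.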